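The forecaster could see what a chemist sees in a new reaction scheme: the drawing and the bonds that change, and no number from the calculation. The drawing is `C[C:7](C)=[S+:9][O-:6].C1CC1[C:5]#[CH:2]>>C[C:7]1(C)[S:9][O:6][CH:2]=[C:5]1C1CC1`. The step drawn here, read from left to right, is a 1,3-dipolar cycloaddition of a sulfine (a thiocarbonyl oxide) to an alkyne. Partner A is `C[C:7](C)=[S+:9][O-:6]`, which bears O6, C7 and S9, and partner B is `[CH:2]#[C:5]C1CC1`, which bears C2 and C5.

Read it atom by atom. In partner A, C7 carries two methyl groups and a double bond to S9, and S9 carries O6, with a formal plus on sulfur and a formal minus on oxygen. In partner B, C5 carries the cyclopropyl group and sits in a triple bond to C2, the bare end of the alkyne with its one hydrogen. Two new bonds form, C7-C5 and O6-C2. The product is a five-membered ring holding C7, S9, O6, C2 and C5. In that ring C7-S9 drops to a single bond, and C5-C2 ends up as a double bond. The methyl groups stay on C7 and the cyclopropyl group stays on C5.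

None of that tells you how high the climb is, or how far the two new bonds have got at the top of it. The forecaster reasoned that a sulfine would be a reluctant partner and that an alkyne would react less readily than an alkene. The two methyl groups on C7 should also make the approach harder, so the barrier should stand above that of activated partners. The forecaster argued that the step would give off energy in moderate measure. A triple bond would be traded for a double bond and two new single bonds, with a weak sulfur-oxygen bond kept in the ring. The transition state should therefore be central. The forecaster judged the oxygen a weak attacker on the unsubstituted C2 and expected O6-C2 to be the more stretched of the two partial bonds.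

Now the calculation. The path has a single stage. At the top of the path the optimised structure has a C7-C5 distance of 2.31 Å at the transition state. The forecast of 2.20 Å for C7-C5 was 0.11 Å too short, which counts as a hit. The other new bond appears as an O6-C2 distance of 2.05 Å. The forecast of 2.40 Å for O6-C2 was 0.35 Å too long. In the finished ring the path ends with a C7-C5 distance of 1.53 Å at the product end of the path and an O6-C2 distance of 1.35 Å.

How far have the new bonds come at the top? By bond order is meant the Wiberg bond order in the IAO basis, by charge the IAO charge, at B3LYP-D3(BJ)/def2-SVP. The bond order of C7-C5 at the transition state, 0.31, and that of O6-C2, 0.35, are about the same. The two forming bonds have made 32% of their change in bond order on average at the transition state, and at the transition state, C7-C5 and O6-C2 are about equally far along. The blind forecast that the transition state would be central does not hold: the transition state is early. Among the bonds already present in the partners, the structure shows C7-S9 with a bond order of 1.30 at the transition state, C5-C2 with a bond order of 2.44 and S9-O6 with a bond order of 1.13.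

Energies come next. The level is ωB97M-V/def2-TZVP//B3LYP-D3(BJ)/def2-SVP in the gas phase and the energies are given in enthalpy, unless something else is named; a barrier is counted from the separated molecules. Between the two ends of the step the calculation has a reaction energy of -42.8 kcal/mol in enthalpy between the separate, relaxed molecules of the two sides at ωB97M-V/def2-TZVP//B3LYP-D3(BJ)/def2-SVP in the gas phase. The frontier orbitals of the separate partners are the next thing a chemist looks at, and the gap from the HOMO of partner A to the LUMO of partner B at B3LYP-D3(BJ)/def2-SVP, 7.3 eV, is larger than the gap from the HOMO of partner B to the LUMO of partner A at B3LYP-D3(BJ)/def2-SVP, 5.1 eV. Getting the two partners into shape has a price, and the electronic distortion energy of partner B at B3LYP-D3(BJ)/def2-SVP in the gas phase, 11.2 kcal/mol, is smaller than that of partner A, 15.7 kcal/mol. The 15.7 kcal/mol of electronic energy to distort partner A, the 11.2 kcal/mol of electronic energy to distort partner B and the electronic interaction energy of -10.8 kcal/mol between them add up to the barrier of 16.1 kcal/mol in electronic energy above the separated molecules at B3LYP-D3(BJ)/def2-SVP in the gas phase. For the full climb the calculation gives a barrier of 26.5 kcal/mol in enthalpy above the separated molecules at ωB97M-V/def2-TZVP//B3LYP-D3(BJ)/def2-SVP in the gas phase. The blind forecast of 22.0 kcal/mol for the barrier in enthalpy above the separated molecules at ωB97M-V/def2-TZVP//B3LYP-D3(BJ)/def2-SVP in the gas phase was 4.5 kcal/mol too low.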